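`FC(F)(F)[C:3]#[N+:9][O-:2].CC(C)(Br)[CH:7]=[O:1]`

Student: How high is the barrier of this step, and how far does that number differ from one level of theory to the next?

Tutor: Begin with the ring of atoms in which the bonds change: at the saddle point the reacting atoms form a ring of five atoms, C3, N9, O2, C7 and O1. Now look at the reaction as drawn: `FC(F)(F)[C:3]#[N+:9][O-:2].CC(C)(Br)[CH:7]=[O:1]>>CC(C)(Br)[C@H:7]1[O:2][N:9]=[C:3](C(F)(F)F)[O:1]1`. Take the left side molecule by molecule. In the one with the fluorines, C3 carries the trifluoromethyl group and is triple-bonded to N9, and N9 is bonded to O2; N9 has a formal positive charge and O2 a formal negative one. In the other, C7 carries a hydrogen and a carbon with bromine and two methyl groups, and it is double-bonded to O1. On the right the formal charges are gone. Two bonds form, C3-O1 and O2-C7. O1-C7 drops to a single bond, and C3-N9, drawn triple on the left, stands double on the right.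

As drawn, from left to right, this step is a 1,3-dipolar cycloaddition of a nitrile oxide to a carbonyl group.

The saddle point and the minima on both sides were optimised at B3LYP-D3(BJ)/def2-SVP, and every further level in this answer is a single point on those geometries. What energy does the saddle point have, and what separates the two sides of the reaction? Here is the convention: unless something else is named, an energy here is an electronic energy at B3LYP-D3(BJ)/def2-SVP in the gas phase and a barrier is counted from the separated molecules. The calculation finds a barrier of 10.3 kcal/mol above the separated molecules, in electronic energy at B3LYP-D3(BJ)/def2-SVP in the gas phase. For the whole step it arrives at a reaction energy that comes to -35.4 kcal/mol between the separate, relaxed molecules of the two sides, in electronic energy at B3LYP-D3(BJ)/def2-SVP in the gas phase.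

Those are the values at the level of the geometries. What do the remaining levels say of these structures, and how far does each stand from those values?

What does B3LYP/6-31G(d) give for this saddle point? On those geometries the calculation comes to a barrier of 14.5 kcal/mol above the separated molecules, in electronic energy at B3LYP/6-31G(d)//B3LYP-D3(BJ)/def2-SVP in the gas phase. Across the step it has a reaction energy that comes to -33.7 kcal/mol between the separate, relaxed molecules of the two sides, in electronic energy at B3LYP/6-31G(d)//B3LYP-D3(BJ)/def2-SVP in the gas phase. Set beside the starting value, going from B3LYP-D3(BJ)/def2-SVP to B3LYP/6-31G(d)//B3LYP-D3(BJ)/def2-SVP, in electronic energy in the gas phase, raises the barrier, counted from the separated molecules, by 4.2 kcal/mol.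

Two levels remain, and they share a basis set. Take ωB97M-V/def2-TZVP next. On the same geometries it yields a barrier of 13.1 kcal/mol above the separated molecules, in electronic energy at ωB97M-V/def2-TZVP//B3LYP-D3(BJ)/def2-SVP in the gas phase. For the step as a whole there is a reaction energy that comes to -43.9 kcal/mol between the separate, relaxed molecules of the two sides, in electronic energy at ωB97M-V/def2-TZVP//B3LYP-D3(BJ)/def2-SVP in the gas phase. Counted against the starting value, going from B3LYP-D3(BJ)/def2-SVP to ωB97M-V/def2-TZVP//B3LYP-D3(BJ)/def2-SVP, in electronic energy in the gas phase, raises the barrier, counted from the separated molecules, by 2.8 kcal/mol.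

And what of ωB97X-D/def2-TZVP? Here the saddle point stands at a barrier of 16.9 kcal/mol above the separated molecules, in electronic energy at ωB97X-D/def2-TZVP//B3LYP-D3(BJ)/def2-SVP in the gas phase. The two sides of the reaction are separated by a reaction energy that comes to -37.6 kcal/mol between the separate, relaxed molecules of the two sides, in electronic energy at ωB97X-D/def2-TZVP//B3LYP-D3(BJ)/def2-SVP in the gas phase. Counted once more against the starting value, going from B3LYP-D3(BJ)/def2-SVP to ωB97X-D/def2-TZVP//B3LYP-D3(BJ)/def2-SVP, in electronic energy in the gas phase, raises the barrier, counted from the separated molecules, by 6.6 kcal/mol.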